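Start with what the drawing tells you, before any energy comes in. Here is the reaction: `O=Cc1cccc([C:5]#[N+:1][S-:7])c1.CO[CH:9]=[CH2:6]>>CO[C@H:9]1[C:5](c2cccc(C=O)c2)=[N:1][S:7][CH2:6]1`. Go to the left-hand molecule and find C5. It sits directly on a benzene ring, and that ring carries an aldehyde group in the meta position relative to C5. From C5 a triple bond runs to N1, which bears the formal plus charge, and N1 is joined to S7, which bears the formal minus charge. So C5, N1 and S7 form one chain. Now the partner. C9 carries a methoxy group through its oxygen, and a double bond joins it to C6, a methylene end. As drawn, from left to right, this step is a 1,3-dipolar cycloaddition of a nitrile sulfide to an alkene.

Now count what must change. Two bonds form: C5-C9 and S7-C6. In the drawing, C5-N1 is a triple bond on the left and a double bond on the right, and C9-C6 drops to a single bond. Read the right-hand side and you see a five-membered ring. The methoxy group stays on C9, the benzene ring stays on C5, and these two carbons are now neighbours, with the aldehyde group untouched.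

Everything further comes from the calculation, and it needs two conventions. Barriers are counted from the complex of the two partners; unless something else is named they are given in electronic energy, in the gas phase, at B3LYP-D3(BJ)/def2-SVP. Also, bond orders are Wiberg bond orders in the IAO basis.

Follow the path now from the left-hand side. Where does the transition state lie? The transition state comes at 38% of the stretch of the path in which the bonds change. How far have the bond changes come there? Judged by how far the bond changes have come, the transition state is early. Look at C5-C9 and S7-C6 at the saddle point: in the calculation, at 38% of the stretch of the path in which the bonds change the electronic energy at B3LYP-D3(BJ)/def2-SVP in the gas phase is 16.1 kcal/mol above the complex of the two partners, with C5-C9 at 2.20 Å (bond order 0.32), S7-C6 at 2.67 Å (0.30). How high is that saddle point? The climb comes out as a barrier in electronic energy above the complex of the two partners at B3LYP-D3(BJ)/def2-SVP in the gas phase that comes to 16.1 kcal/mol. Beside it stands a barrier in electronic energy above the complex of the two partners at ωB97M-V/def2-TZVP//B3LYP-D3(BJ)/def2-SVP in the gas phase that comes to 18.9 kcal/mol. The path runs in one stage.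

Stay with the atoms C5, C9, S7 and C6 and walk on towards the right-hand side. What do C5-C9 and S7-C6 look like further on? On the computed path, at 97% of the stretch of the path in which the bonds change the electronic energy at B3LYP-D3(BJ)/def2-SVP in the gas phase is 19.0 kcal/mol below the complex of the two partners, with C5-C9 at 1.60 Å (bond order 0.92), S7-C6 at 2.10 Å (0.89). At 97% of that stretch the path is not yet at its end: the energy there lies 13.4 kcal/mol above the minimum at the product end of the path. For the step as a whole the calculation gives a reaction energy in electronic energy between the minima at the two ends of the path at B3LYP-D3(BJ)/def2-SVP in the gas phase that comes to -32.4 kcal/mol. On the same geometries the more reliable ωB97M-V/def2-TZVP gives this step a reaction energy of -42.6 kcal/mol.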